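On seeing the structures, the forecaster thought of a fragmentation in which a hydrogen is handed over inside a ring of atoms while a carbon fragment departs. The reactant is `C=[C:4]([CH:7]=O)[C:6]1=[C:2]([OH:8])C1`. It has a three-membered carbon ring with a hydroxyl group on C2, and C6 of that ring is bonded to C4, which bears the formyl carbon C7. The products are `C=[C:4]=[C:6]1C[C:2]1=[O:8]` and `O=[CH2:7]`.

Which bonds must change? O8-H8 breaks, C4-C7 breaks, and C7-H8 forms. The reacting atoms H8, O8, C2, C6, C4 and C7 form a ring of six atoms at the transition state.

How high did the forecaster expect the barrier to be? The forecaster reasoned that C4 would have to become linear. It reasoned that the angles outside the small ring would be wide, so that O8 and its hydrogen should sit far from C7. The forecaster judged the delivery of a proton-like hydrogen to a departing formyl carbon to be electronically unfavourable. The barrier was therefore expected to be high.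

What did the forecaster expect of the transition state? The forecaster reasoned that the step should cost energy, so that the transition state should look like the products. The bond between C4 and C7 was expected to be strongly stretched. The hydrogen was expected to be substantially transferred, with its bond to O8 expected to be lengthened. The forecaster concluded that the transition state would be late.

The RGD1 data set reports no path followed from this saddle point at a DFT level; it assigned the saddle point to this reaction with a trained classifier. The saddle point and the energies are the set's: electronic energies at B3LYP-D3/TZVP in the gas phase, each side as the set optimised it, each molecule on its own. Ours, at B3LYP-D3(BJ)/def2-SVP on the set's geometries, are the bond orders (Wiberg, IAO basis) and the IAO charges.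

How long is the breaking bond to hydrogen at the saddle point? The optimised structure has an O8-H8 distance of 1.24 Å at the transition state. On this length: the forecast of 1.35 Å for O8-H8 came out 0.11 Å too long, which counts as a hit.

What about the breaking carbon-carbon bond? The same structure shows a C4-C7 distance of 2.05 Å. The forecast of 2.10 Å for C4-C7 came out 0.05 Å too long, which counts as a hit. The new bond to hydrogen appears there with a C7-H8 distance of 1.38 Å.

How far has each bond come? For the hydrogen, O8-H8 has made 49% of its change in bond order, and C7-H8 has made 48% of its change in bond order. For the carbon fragment, C4-C7 has made 58% of its change in bond order. Over all of them, the three forming and breaking bonds have made 51% of their change in bond order on average. As to where the saddle point stands between the two sides: the blind forecast that the transition state would be late does not hold: this is a central transition state.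

What does the reaction cost between reactant and products? In the calculation there is a 28.3 kcal/mol reaction energy. The way back has a reverse barrier above the separate products that comes to 47.6 kcal/mol.

How high is the climb in the forward direction? The calculation finds a barrier of 75.9 kcal/mol above the reactant. Regarding that height, the blind forecast of 70.0 kcal/mol for the barrier came out 5.9 kcal/mol too low.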